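`COC(=O)C[C:1]#[N+:5][S-:3].C1CC1[CH:4]=[CH2:9]>>COC(=O)C[C:1]1=[N:5][S:3][CH2:9][C@@H:4]1C1CC1`

`COC(=O)C[C:1]#[N+:5][S-:3].CO[CH:4]=[CH2:9]>>COC(=O)C[C:1]1=[N:5][S:3][CH2:9][C@@H:4]1OC`

Read from left to right, both reactions drawn here are of one class: each is a 1,3-dipolar cycloaddition of a nitrile sulfide to an alkene.

One group separates the two structures: the alkene carries a cyclopropyl group in the cyclopropyl member and a methoxy group in the methoxy member. The other partner is the same molecule in both reactions, a nitrile sulfide in which C1 is triply bonded to N5, N5 carries the formal positive charge and S3, bonded to N5, carries the formal negative charge. C1 also bears a methylene carbon, which links it to a methyl ester group. In the alkene, C4 is double-bonded to the terminal methylene carbon C9. Two bonds form in each reaction: C1-C4 and S3-C9. No bond breaks. C4-C9 drops to a single bond, and C1-N5, drawn triple in the reactant, is drawn double in the product. The changed group stands on C4, an atom that gains a bond; the cyclopropyl group is joined to C4 through a ring carbon, the methoxy group through its oxygen. Each product is a five-membered ring of C1, N5, S3, C9 and C4. The ester side chain remains on C1, and C4 is now a stereocentre bearing the changed group and one hydrogen.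

Gaps of 1.0 kcal/mol or less are left uncalled; the geometries come from B3LYP-D3(BJ)/def2-SVP for both levels; all barriers here are electronic energies in the gas phase; the two barriers have one kind of zero: the separated molecules. The barriers at B3LYP-D3(BJ)/def2-SVP are 4.0 kcal/mol for the cyclopropyl member and 5.0 kcal/mol for the methoxy member, a gap of 1.0 kcal/mol: too close to call. For the cyclopropyl member the barrier at ωB97M-V/def2-TZVP is 8.7 kcal/mol, for the methoxy member it is 11.2 kcal/mol, a gap of 2.5 kcal/mol with the cyclopropyl member as the lower. Going from B3LYP-D3(BJ)/def2-SVP to ωB97M-V/def2-TZVP, the barrier of the cyclopropyl member moves by +4.7 kcal/mol, that of the methoxy member by +6.2 kcal/mol; taken as the methoxy member's barrier less the cyclopropyl member's, the gap is +1.0 kcal/mol at B3LYP-D3(BJ)/def2-SVP and +2.5 kcal/mol at ωB97M-V/def2-TZVP, a move of 1.5 kcal/mol. With 522 pairs of 364 reactions of this class counted, the median size of a barrier's move is 5.1 kcal/mol, that of a gap's move 0.4 kcal/mol; 0.8 kcal/mol or less holds for eight of ten gaps; the order that is called at B3LYP-D3(BJ)/def2-SVP, in 284 pairs, stands at ωB97M-V/def2-TZVP in 243, is turned round in none and is too close to call in 41; this pair is one of those counted. For a further pair of this class, the gap at B3LYP-D3(BJ)/def2-SVP carries over to ωB97M-V/def2-TZVP as it is, within 0.8 kcal/mol in eight cases of ten; against a gap's 0.4 kcal/mol, a barrier's own median move is 5.1 kcal/mol: twice as much or more; what is counted is how the change of level carries through a pair, not the error of either level. The gap of this pair moves by 1.5 kcal/mol, which lies beyond the 0.8 kcal/mol of eight in ten; at B3LYP-D3(BJ)/def2-SVP the two are too close to call; at ωB97M-V/def2-TZVP the cyclopropyl member has the lower barrier.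

How often such an estimate holds was counted on some computed cases of the class; for further cases it may hold less often.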